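The reactant side as drawn is a five-membered ring holding a ketone carbonyl, a methylene group and an ether oxygen, fused to a cyclopropane.

`O=[C:9]1[C@@H]2C[C@@H]2[O:4][CH2:3]1>>O=[CH:9][C@@H]1C[C@@H]1[O+:4]=[CH-:3]`

In the step the five-membered ring opens to an aldehyde on the cyclopropane, with an oxygen-bound carbon fragment drawn with formal charges: C9-H3 forms, C3-H3 breaks, C9-C3 breaks.

Bond by bond, the Wiberg order (IAO basis, at B3LYP-D3(BJ)/def2-SVP) at the reactant end of the path, then at the transition state, then at the product end: C9-H3 0.01, 0.81, 0.90; C3-H3 0.92, 0.08, 0.00; C9-C3 0.94, 0.48, 0.08; C3-O4 0.97, 1.48, 1.53.

The hydrogen H3 starts on the methylene carbon between the carbonyl group and the ring oxygen, and it ends on the carbonyl carbon as the aldehyde hydrogen. In the calculation, among the bonds that form or break the one furthest along at the transition state is C3-H3, which breaks, at 91% of its change in bond order; the one least far along is C9-C3, which breaks, at 54%.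

The IAO charges on the named atoms, at B3LYP-D3(BJ)/def2-SVP, in e, again at the reactant end of the path, the transition state and the product end: O4 -0.38, -0.20, -0.19; C3 -0.10, 0.01, -0.15; H3 0.14, 0.07, 0.10; C9 0.37, 0.23, 0.26.

C3 is the methylene carbon of the ring, bonded to the ether oxygen on one side and to the carbonyl carbon on the other; in the product drawing it keeps one hydrogen and carries the formal negative charge. The computed charges show that of the three places it is at the transition state that C3 is most positive: by 0.11 e against the reactant end of the path, by 0.16 e against the product end.

C9 is the carbonyl carbon, attached to the cyclopropane throughout and to its own oxygen, which takes no labelled part. For this atom the finding is that the largest shift toward negative charge among the named atoms on the way to the transition state is C9's: 0.14 e.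

O4 is the ether oxygen, tied to a cyclopropane carbon and to C3, and drawn with the formal positive charge in the product. According to the calculation, on the way to the transition state O4 has become more positive by 0.18 e: the largest such shift among the named atoms.

Reactant end of the path, transition state, product end: in that order, the sum of the Wiberg orders of the changing bonds that end at one atom: C3 (C3-H3, C9-C3 and C3-O4): 2.83, 2.04, 1.61, the transition state's neither the lowest nor the highest of the three by as much as 0.10; C9 (C9-H3 and C9-C3): 0.95, 1.29, 0.98, the transition state's the highest of the three.

Lowest at the transition state, by 0.10 or more against both ends, in 84, neither lowest nor highest by that much in 15, highest in 1: that is how the sum of the orders of an atom's changing bonds stands in every 100 labelled carbon and hydrogen atoms, in the steps computed for this set as this one was, that have two or more such bonds and are more positive at the transition state than at either end of the path; C3 is among the 15 in which it is neither.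

For the ring opening with its hydrogen transfer to the carbonyl carbon, the computed path has a barrier of 77.7 kcal/mol in electronic energy above the minimum at the reactant end of the path at ωB97M-V/def2-TZVP//B3LYP-D3(BJ)/def2-SVP in the gas phase.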